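`C[N:6]=[N+:1]=[N-:9].CC[C:2]#[C:5]C(=O)OC`

Start with the ring: N6, N1, N9, C5 and C2, the five reacting atoms that close into a ring at the saddle point. Where do they come from? Three of them, N6, N1 and N9, are the nitrogen chain of the azide `C[N:6]=[N+:1]=[N-:9]`, with the methyl group on N6. The other two, C2 and C5, are the triple-bonded carbons of the alkyne `CC[C:2]#[C:5]C(=O)OC`; C2 carries the ethyl group and C5 the ester group.

Which bonds change? Read the labelled reaction, `C[N:6]=[N+:1]=[N-:9].CC[C:2]#[C:5]C(=O)OC>>CC[c:2]1[n:6](C)[n:1][n:9][c:5]1C(=O)OC`. N6-C2 forms and N9-C5 forms. That is all you need to tie the chain to the alkyne, and the product `CCc1c(C(=O)OC)nnn1C` comes out as a triazole with the methyl-bearing nitrogen next to the ethyl-bearing carbon.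

Now for the question that a drawing leaves open. How high is the saddle point above the two molecules you began with? And how does that number differ when you name another level? An energy needs a convention. Here is ours: barriers are counted from the separated molecules; unless something else is named they are given in electronic energy, in the gas phase, at B3LYP-D3(BJ)/def2-SVP. The saddle point and the minima on both sides were optimised at that level, and the other levels are single points on those structures.

Take the geometry's own level to begin with. The computed result there is a 13.0 kcal/mol barrier in electronic energy above the separated molecules at B3LYP-D3(BJ)/def2-SVP in the gas phase. And the energy of the whole step? The same level has a reaction energy in electronic energy between the separate, relaxed molecules of the two sides at B3LYP-D3(BJ)/def2-SVP in the gas phase that comes to -79.5 kcal/mol.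

What does the next level say? You get a 16.4 kcal/mol barrier in electronic energy above the separated molecules at M06-2X/6-31G(d)//B3LYP-D3(BJ)/def2-SVP in the gas phase. As for the shift, going from B3LYP-D3(BJ)/def2-SVP to M06-2X/6-31G(d)//B3LYP-D3(BJ)/def2-SVP, in electronic energy in the gas phase, raises the barrier, counted from the separated molecules, by 3.4 kcal/mol. For the step as a whole the calculation yields a reaction energy in electronic energy between the separate, relaxed molecules of the two sides at M06-2X/6-31G(d)//B3LYP-D3(BJ)/def2-SVP in the gas phase that comes to -85.6 kcal/mol.

One level remains. Here you find a 16.5 kcal/mol barrier in electronic energy above the separated molecules at ωB97X-D/def2-SVP//B3LYP-D3(BJ)/def2-SVP in the gas phase, and beside it stands a reaction energy in electronic energy between the separate, relaxed molecules of the two sides at ωB97X-D/def2-SVP//B3LYP-D3(BJ)/def2-SVP in the gas phase that comes to -86.7 kcal/mol. And the shift against the geometry's own level? Going from B3LYP-D3(BJ)/def2-SVP to ωB97X-D/def2-SVP//B3LYP-D3(BJ)/def2-SVP, in electronic energy in the gas phase, raises the barrier, counted from the separated molecules, by 3.5 kcal/mol. Outside that comparison, ωB97M-V/def2-TZVP, which benchmarks usually find more accurate, gives this step a barrier of 17.8 kcal/mol and a reaction energy of -80.1 kcal/mol on the same geometries.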